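What is the barrier of the step `Cc1c[n:7][c:6]([N:4]=[N+:2]=[N-:3])s1>>Cc1c[n:7]2[c:6](s1)[n:4][n:2][n:3]2`, and how does its value depend on the way it is counted?

The thiazole ring has five atoms, with a methyl group on the carbon next to sulfur. C6 lies between the ring sulfur and N7, and it carries the azide group through N4. The azide chain runs N4, N2, N3. One new bond forms, N7-N3, and no bond is drawn as breaking. The product has a second five-membered ring, fused to the first. The step drawn here, read from left to right, is an azide-tetrazole ring closure.

From the structures one would expect the azide group to have to bend away from linearity. One would also expect the C6-N4 bond to rotate until N3 can reach N7. The forecaster mistakenly reasoned that the lone pair of N7 would be partly engaged in the ring (in fact it lies in the ring plane, outside the aromatic pi system), and also reasoned that N3 would be only weakly electrophilic. It expected the methyl group to raise the nucleophilicity of N7 a little. The forecaster inferred a value for the barrier from these costs. For the reaction energy, the forecaster reasoned that the new sigma bond and the new ring would be offset by losses in the thiazole ring, in the azide group and in the fused system. The forecaster concluded that the closure would be close to thermoneutral and slightly uphill.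

Any figure needs a convention: the level is ωB97M-V/def2-TZVP//B3LYP-D3(BJ)/def2-SVP in the gas phase and the energies are given in electronic energy, unless something else is named; a barrier is counted from the reactant at its lowest located minimum. The calculation finds a barrier of 21.7 kcal/mol in electronic energy above the reactant at its lowest located minimum at ωB97M-V/def2-TZVP//B3LYP-D3(BJ)/def2-SVP in the gas phase. The blind forecast of 22.0 kcal/mol for the barrier in electronic energy above the reactant at its lowest located minimum at ωB97M-V/def2-TZVP//B3LYP-D3(BJ)/def2-SVP in the gas phase lies 0.3 kcal/mol over the calculated value and counts as a hit.

From where else can the count start? A single molecule reacts, so no separated partners enter it. The reactant end of the path supplies a starting point of its own, which yields a barrier of 21.7 kcal/mol in electronic energy above the minimum at the reactant end of the path at ωB97M-V/def2-TZVP//B3LYP-D3(BJ)/def2-SVP in the gas phase.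

The level of theory is the next thing to vary, on unchanged geometries. The barrier in electronic energy above the reactant at its lowest located minimum in the gas phase, always with the saddle point and the minima on both sides as optimised at B3LYP-D3(BJ)/def2-SVP, comes to 23.7 kcal/mol at B3LYP-D3(BJ)/def2-SVP, 23.3 kcal/mol at M06-2X/6-31G(d), 25.7 kcal/mol at M06-2X/def2-TZVP, 23.4 kcal/mol at ωB97X-D/6-311+G(d,p) and 21.7 kcal/mol at ωB97M-V/def2-TZVP. Taking the shifts one at a time, going from B3LYP-D3(BJ)/def2-SVP to M06-2X/6-31G(d)//B3LYP-D3(BJ)/def2-SVP, in electronic energy in the gas phase, moves the barrier, counted from the reactant at its lowest located minimum, by 0.4 kcal/mol, which counts as about the same. In the second comparison, going from B3LYP-D3(BJ)/def2-SVP to M06-2X/def2-TZVP//B3LYP-D3(BJ)/def2-SVP, in electronic energy in the gas phase, raises the barrier, counted from the reactant at its lowest located minimum, by 2.0 kcal/mol. In the third comparison, going from B3LYP-D3(BJ)/def2-SVP to ωB97X-D/6-311+G(d,p)//B3LYP-D3(BJ)/def2-SVP, in electronic energy in the gas phase, moves the barrier, counted from the reactant at its lowest located minimum, by 0.4 kcal/mol, which counts as about the same.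

Four continuum settings come at the end of this survey. In the first, going from the gas phase to a conductor-like polarizable continuum model of acetonitrile at B3LYP-D3(BJ)/def2-SVP, in electronic energy, lowers the barrier, counted from the reactant at its lowest located minimum, by 1.1 kcal/mol. In the second, going from the gas phase to the SMD (solvation model based on density) continuum model of acetonitrile at B3LYP-D3(BJ)/def2-SVP, in electronic energy, lowers the barrier, counted from the reactant at its lowest located minimum, by 1.8 kcal/mol. In the third, going from the gas phase to a conductor-like polarizable continuum model of toluene at B3LYP-D3(BJ)/def2-SVP, in electronic energy, moves the barrier, counted from the reactant at its lowest located minimum, by 0.6 kcal/mol, which counts as about the same. In the fourth, going from the gas phase to the SMD (solvation model based on density) continuum model of toluene at B3LYP-D3(BJ)/def2-SVP, in electronic energy, lowers the barrier, counted from the reactant at its lowest located minimum, by 1.2 kcal/mol.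

There remains the place where the step leads. The path ends with a -1.8 kcal/mol reaction energy in electronic energy between the minima at the two ends of the path at ωB97M-V/def2-TZVP//B3LYP-D3(BJ)/def2-SVP in the gas phase. The two sides show a -1.8 kcal/mol reaction energy in electronic energy between the separate, relaxed molecules of the two sides at ωB97M-V/def2-TZVP//B3LYP-D3(BJ)/def2-SVP in the gas phase. The geometry's own method gives a 5.3 kcal/mol reaction energy in electronic energy between the minima at the two ends of the path at B3LYP-D3(BJ)/def2-SVP in the gas phase. The blind forecast of 1.0 kcal/mol for the reaction energy in electronic energy between the separate, relaxed molecules of the two sides at ωB97M-V/def2-TZVP//B3LYP-D3(BJ)/def2-SVP in the gas phase lies 2.8 kcal/mol over the calculated value.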